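Given `C[CH:6]=[O:2].N[O:5][CH:1]=O>>C[C@@H:6]([O:2][CH:1]=O)[O:5]N`, in which C6-O5 and O2-C1 have to be made and C1-O5 broken, what does the step do at its atoms, and where does its barrier stand among the steps of its class? The steps of one class all share one pattern of changing bonds between the same elements; in this step two carbon-oxygen bonds form, a carbon-oxygen bond breaks and a carbon-oxygen double bond becomes a single bond; the members are steps that start from two molecules, taken from a public data set and computed anew. For the class it counts which bonds change and which of them share an atom, nothing else in the molecules; no member has more than 10 non-hydrogen atoms. One molecule, `C[CH:6]=[O:2]`, is acetaldehyde: C6 is the aldehyde carbon, bearing a methyl group and a hydrogen and double-bonded to O2. The other, `N[O:5][CH:1]=O`, is a hydroxylamine whose oxygen O5 bears a formyl group: O5 links the amino nitrogen to C1, and C1 bears a hydrogen and a carbonyl oxygen that carries no label. Neither molecule has a formal charge, and the step joins the two into one molecule. C6-O5 forms, linking the hydroxylamine oxygen to the aldehyde carbon. O2-C1 forms and C1-O5 breaks, which places the formyl group on O2. C6-O2 drops to a single bond. At the saddle point the reacting atoms C6, O2, C1 and O5 form a ring of four atoms. In the product, `C[C@H:6]([O:5]N)[O:2][CH:1]=O`, C6 is a stereocentre as drawn, bearing the methyl group, a hydrogen, O2 and O5; O2 bears the formyl group and O5 bears the amino group. The geometries come from B3LYP-D3(BJ)/def2-SVP; the barriers, electronic energies in the gas phase, count from the separated molecules. At M06-2X/def2-TZVP this step's barrier is 37.8 kcal/mol, at ωB97M-V/def2-TZVP 36.9 kcal/mol: a move by -0.9 kcal/mol. That move has a median of -2.1 kcal/mol in its class (102 steps computed alike) and runs from -3.4 kcal/mol to -1.1 kcal/mol in eight of ten: this step lies over the upper end of that span. The barrier at ωB97M-V/def2-TZVP of a next step computed alike is estimated by its barrier at M06-2X/def2-TZVP with the class's median added, give or take 1.3 kcal/mol: of the steps counted, eight of ten or more bear that out. This step's own barriers, 37.8 kcal/mol at M06-2X/def2-TZVP and 36.9 kcal/mol at ωB97M-V/def2-TZVP, differ by 0.9 kcal/mol; adding the median gives 35.7 kcal/mol and leaves 1.2 kcal/mol: within the allowance; here the barrier at M06-2X/def2-TZVP taken as it is lies nearer than the sum; the allowance is the greater distance from the median to an end of the span, so a step past the end nearer the median may still lie within it. This step belongs to the 102 steps counted.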